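The forecaster's first thought would be this: the ethyl group walks. I start where it started, with `C/[C:1](N)=[CH:2]\[C:5](=O)[CH2:9]C` going to `C[C:1](N)([CH:2]=[C:5]=O)[CH2:9]C`. C9 is the methylene carbon of the ethyl group. It sits on the carbonyl carbon C5. In the product it sits on C1, the carbon that carries the amino group and a methyl group. So C9-C1 forms. C9-C5 breaks. C2 lies between C1 and C5. In the drawing, C1-C2 drops to a single bond. C5-C2 rises to a double bond, and C5 ends up doubly bonded on both sides, to C2 and to oxygen. The reacting atoms are C9, C1, C2 and C5, a ring of four.

Now the reasoning from the structures alone. The forecaster reasoned that a saturated carbon must migrate across a three-carbon backbone. It reasoned that the migrating carbon would be only partly bonded to both ends in the four-centre array. The breaking and forming bonds should overlap poorly there, and the forecaster expected a very high barrier. The forecaster thought that the conjugated push-pull reactant would give up its delocalisation on the way to a ketene with a saturated quaternary carbon. It reasoned that the step should therefore cost energy overall. The forecaster inferred that the transition state would be late, and it expected the new bond to be the shorter of the two at that point. Both distances should be long, the forecaster argued, since the migrating carbon would sit roughly midway between its two termini.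

I commit to that and turn to the calculation. Geometry comes before energy. I take the new bond to begin with. The optimised saddle point has C9-C1 at 2.28 Å at the transition state, against C9-C1 at 1.55 Å at the product end of the path. On this distance, the blind forecast of 2.10 Å for C9-C1 at the transition state was 0.18 Å too short. Then the old bond. It starts with C9-C5 at 1.53 Å at the reactant end of the path, and the saddle point shows C9-C5 at 2.05 Å at the transition state. The forecast of 2.18 Å for C9-C5 was 0.13 Å too long, which counts as a hit. The guess that the new bond would be the shorter of the two does not hold: at the transition state it is the longer.

Is this a true saddle point for the migration? The structure carries a single imaginary frequency of 558i cm-1. Within that motion, of the stretching of the two forming and breaking bonds in the imaginary mode, C9-C5 makes up 69%. Also, along the path the bonds change in one stage.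

Next I want to know what is left of each bond. One convention is needed: bond orders are Wiberg bond orders in the IAO basis and charges are IAO charges, at B3LYP-D3(BJ)/def2-SVP. The computed structure has a C9-C1 bond order of 0.31 at the transition state and a C9-C5 bond order of 0.43. The backbone shows a C5-C2 bond order of 1.54 and a C1-C2 bond order of 1.04. I check the migrating carbon too. It goes from a charge of -0.28 e on C9 at the reactant end of the path to a charge of -0.39 e on C9 at the transition state. In terms of progress, C9-C1 has made 31% of its change in bond order, and C9-C5 has made 55% of its change in bond order. For the pair, the two forming and breaking bonds have made 43% of their change in bond order on average. As to where the saddle point lies on the path, the blind forecast that the transition state would be late does not hold: the transition state is central.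

Now the energies. I fix the convention once: barriers are counted from the minimum at the reactant end of the path; unless something else is named they are given in electronic energy, in the gas phase, at ωB97M-V/def2-TZVP//B3LYP-D3(BJ)/def2-SVP. The two ends of the path are separated by a 10.2 kcal/mol reaction energy in electronic energy between the minima at the two ends of the path at ωB97M-V/def2-TZVP//B3LYP-D3(BJ)/def2-SVP in the gas phase. How high is the climb? I look at the other functionals beforehand. One gives a barrier in electronic energy above the minimum at the reactant end of the path at B3LYP-D3(BJ)/def2-SVP in the gas phase that comes to 66.8 kcal/mol. Another yields a barrier in electronic energy above the minimum at the reactant end of the path at M06-2X/def2-TZVP//B3LYP-D3(BJ)/def2-SVP in the gas phase that comes to 69.8 kcal/mol. The reference value is a barrier in electronic energy above the minimum at the reactant end of the path at ωB97M-V/def2-TZVP//B3LYP-D3(BJ)/def2-SVP in the gas phase that comes to 68.9 kcal/mol. Set against that number, the blind forecast of 58.0 kcal/mol for the barrier in electronic energy above the minimum at the reactant end of the path at ωB97M-V/def2-TZVP//B3LYP-D3(BJ)/def2-SVP in the gas phase was 10.9 kcal/mol too low.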